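`C[C:7](=[O:5])[N:9]=[C:4](O)O`

The bonds change within a ring of four atoms at the saddle point: C4, O5, C7 and N9. In the reactant `C[C:7](=[O:5])[N:9]=[C:4](O)O` these atoms stand in an open chain. O5 is the doubly bonded oxygen on C7, which also bears the methyl group. N9 links C7 to C4, and C4 carries two hydroxyl groups.

What has to happen on the way to `C[C:7]1=[N:9][C:4](O)(O)[O:5]1`? One bond is new: C4-O5 forms, and the chain closes on itself. Around it the drawn bonds shift by one place. C4-N9 drops to a single bond. C7-N9 rises to a double bond. C7-O5 drops to a single bond. The methyl group and the two hydroxyl groups stay where they were, and no atom leaves the molecule.

At which level were the structures found, and how are the energies counted? Here the level is B3LYP-D3(BJ)/def2-SVP in the gas phase and the energies are given in electronic energy, unless something else is named; a barrier is counted from the minimum at the reactant end of the path. The saddle point and the minima on both sides of it were optimised at this level. Every other level enters as a single point on those same structures.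

How high is the climb to the saddle point at the geometry's own level? The calculation gives a 43.3 kcal/mol barrier in electronic energy above the minimum at the reactant end of the path at B3LYP-D3(BJ)/def2-SVP in the gas phase.

What remains when the dispersion term is left out? The calculation then gives a 42.8 kcal/mol barrier in electronic energy above the minimum at the reactant end of the path at B3LYP/def2-SVP//B3LYP-D3(BJ)/def2-SVP in the gas phase. On the term itself, at B3LYP-D3(BJ)/def2-SVP, in electronic energy, the D3(BJ) dispersion term moves the barrier, counted from the minimum at the reactant end of the path, by 0.5 kcal/mol, which counts as about the same.

What do the two levels with the triple-zeta basis set give for the same climb? For the one named next, the calculation gives a 38.4 kcal/mol barrier in electronic energy above the minimum at the reactant end of the path at M06-2X/def2-TZVP//B3LYP-D3(BJ)/def2-SVP in the gas phase. For the other, it gives a 36.8 kcal/mol barrier in electronic energy above the minimum at the reactant end of the path at ωB97M-V/def2-TZVP//B3LYP-D3(BJ)/def2-SVP in the gas phase.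

Where does the closed product lie against the open reactant? At the geometry's own level the calculation gives a 42.9 kcal/mol reaction energy in electronic energy between the minima at the two ends of the path at B3LYP-D3(BJ)/def2-SVP in the gas phase. With the dispersion term left out it gives a 42.4 kcal/mol reaction energy in electronic energy between the minima at the two ends of the path at B3LYP/def2-SVP//B3LYP-D3(BJ)/def2-SVP in the gas phase. The two remaining levels come in the same order as for the climb. One calculation gives a 36.2 kcal/mol reaction energy in electronic energy between the minima at the two ends of the path at M06-2X/def2-TZVP//B3LYP-D3(BJ)/def2-SVP in the gas phase. The other gives a 35.4 kcal/mol reaction energy in electronic energy between the minima at the two ends of the path at ωB97M-V/def2-TZVP//B3LYP-D3(BJ)/def2-SVP in the gas phase.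

How does the barrier move when the level is changed and the structures are kept? In the same order of levels, set against B3LYP-D3(BJ)/def2-SVP, M06-2X/def2-TZVP//B3LYP-D3(BJ)/def2-SVP lowers the barrier, counted from the minimum at the reactant end of the path, by 4.9 kcal/mol, both in electronic energy in the gas phase. Next, set against B3LYP-D3(BJ)/def2-SVP, ωB97M-V/def2-TZVP//B3LYP-D3(BJ)/def2-SVP lowers the barrier, counted from the minimum at the reactant end of the path, by 6.5 kcal/mol, both in electronic energy in the gas phase.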